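What happens in this reaction when the chlorine on the end of the diene is swapped for a methoxy group?

Start with the drawing: `C/[CH:4]=[CH:1]/[CH:8]=[CH:5]/Cl.FC(F)[CH:6]=[O:2]>>C[C@H:4]1[CH:1]=[CH:8][C@@H:5](Cl)[O:2][C@H:6]1C(F)F`. The diene `C/[CH:4]=[CH:1]/[CH:8]=[CH:5]/Cl` ends in C4, which bears a methyl group, and in C5, which bears the chlorine. The aldehyde `[O:2]=[CH:6]C(F)F` brings C6, which bears the difluoromethyl group, and O2. Two bonds form, C4-C6 and C5-O2. C4-C1 and C8-C5 drop to single bonds, C1-C8 rises to a double bond and C6-O2 drops to a single bond. A ring of six atoms closes in the product `C[C@H:4]1[CH:1]=[CH:8][C@@H:5](Cl)[O:2][C@H:6]1C(F)F`. The methoxy member starts from the diene `C/[CH:4]=[CH:1]/[CH:8]=[CH:5]/OC` and the same aldehyde. The change therefore sits directly on C5, an atom that gains a bond. Each member is taken along its endo path.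

From these structures the forecaster reasoned that the aldehyde would take electrons from the filled orbital of the diene. It reasoned that the methoxy oxygen would push electron density into the diene and raise that orbital. It expected the largest orbital coefficient to build up at C4 and to serve the bond to C6. The forecaster thought that chlorine would donate much more weakly and would withdraw density from the diene. The forecaster concluded that the chloro diene would be a poorer partner for the aldehyde. It expected the methoxy member to have the lower barrier, and it guessed a figure for the gap.

Unless the sentence names something else, read every energy as electronic energy at ωB97M-V/def2-TZVP on geometries from B3LYP-D3(BJ)/def2-SVP in the gas phase and every barrier as measured from the separated molecules. On the order of the two members, the blind forecast that the methoxy member would have the lower barrier holds: the barrier in electronic energy above the separated molecules at ωB97M-V/def2-TZVP//B3LYP-D3(BJ)/def2-SVP in the gas phase for the methoxy member, 12.6 kcal/mol, is lower than that for the chloro member, 19.5 kcal/mol. The blind forecast of 5.0 kcal/mol for the gap by which the methoxy member would lie below the other, both barriers taken in electronic energy above the separated molecules at ωB97M-V/def2-TZVP//B3LYP-D3(BJ)/def2-SVP in the gas phase, came out 1.9 kcal/mol too small, which counts as a hit. Read from one member to the other, the barrier in electronic energy above the separated molecules at ωB97M-V/def2-TZVP//B3LYP-D3(BJ)/def2-SVP in the gas phase of the chloro member lies 6.9 kcal/mol above that of the methoxy member.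

Now for the inside of each transition state, where the charges are IAO charges and the bond orders are of Wiberg's kind, in the IAO basis, at B3LYP-D3(BJ)/def2-SVP. The changed group stands on C5. The bond to ask about next is C5-O2. At the transition state of the methoxy member, C5-O2 is less advanced than C4-C6, and at the transition state of the chloro member, C4-C6 is further along than C5-O2.

Each end of that bond carries a charge. Take the carbon end: the charge on C5 at the transition state of the chloro member, -0.02 e, is more negative than that at the transition state of the methoxy member, 0.20 e. At the oxygen end, the charge on O2 at the transition state of the methoxy member, -0.51 e, is more negative than that at the transition state of the chloro member, -0.47 e. Across the remaining measures, the two members are about the same in the mean share of their change in bond order that the two forming bonds have made, the charge on C4, the charge on C6 and the synchronicity, all at the transition state. As for the position along the path, the transition state is early in both members.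

The step ends at the ring: the reaction energy in electronic energy between the separate, relaxed molecules of the two sides at ωB97M-V/def2-TZVP//B3LYP-D3(BJ)/def2-SVP in the gas phase for the methoxy member, -34.6 kcal/mol, is lower than that for the chloro member, -32.3 kcal/mol. For a second look at the barriers, the barrier in electronic energy above the separated molecules at B3LYP-D3(BJ)/def2-SVP in the gas phase for the chloro member, 13.2 kcal/mol, is higher than that for the methoxy member, 7.1 kcal/mol.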